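Put yourself where the forecaster stood. It could see the structures, the list of bonds that change, the level and the medium, and it could see no number from the calculation. Here is the step as it came: `CC(=O)O[CH2:3][C:6]1([N+:8](C)(C)[O-:9])CCC1>>CC(=O)O[CH:3]=[C:6]1CCC1.C[N:8](C)[OH:9]`.

What can you read off that? C6 belongs to a four-membered ring and carries N8 directly. N8 bears two methyl groups and O9, with a formal positive charge on N8 and a formal negative charge on O9. C3 is the neighbour of C6, and it carries the acetoxy group and H3. On the right you find an alkene with its double bond outside the four-membered ring, next to dimethylhydroxylamine, where O9 now holds the former H3. You were told which bonds change: H3-O9 forms, H3-C3 breaks, C6-N8 breaks, and C3-C6 rises to a double bond.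

The step drawn here, read from left to right, is a Cope elimination.

What did the forecaster make of this? The forecaster pictured O9 reaching over to take H3 from C3 while C6-N8 let go. It reasoned that this would happen in one cyclic motion with no charged intermediate. The forecaster reasoned that the height of the barrier would depend on how well the reacting atoms could line up. It thought the quaternary C6 should give up its nitrogen group somewhat more easily. It expected the double bond outside the four-membered ring to cost something in return. It also expected the acetoxy group on C3 to do little to loosen H3, and it thought that group should lend the finished alkene some stabilisation. The forecaster guessed a figure for the barrier from that balance.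

Then the geometry. The forecaster expected H3 to have moved a good part of the way toward O9 at the transition state, and it expected C6-N8 to be clearly stretched but still unbroken. It guessed a length at the transition state for each of H3-C3 and C6-N8. It reasoned that breaking and forming should be about equally advanced, and that the transition state should therefore stand in the middle of the path.

Now the calculation. The setting, unless another is named: free energy (harmonic, 1 M), ωB97M-V/def2-TZVP//B3LYP-D3(BJ)/def2-SVP, the gas phase, with a barrier measured from the minimum at the reactant end of the path. How high is the climb, then? The calculation gives a barrier that comes to 23.9 kcal/mol in free energy (harmonic, 1 M) above the minimum at the reactant end of the path at ωB97M-V/def2-TZVP//B3LYP-D3(BJ)/def2-SVP in the gas phase. The blind forecast of 30.0 kcal/mol for the barrier in free energy (harmonic, 1 M) above the minimum at the reactant end of the path at ωB97M-V/def2-TZVP//B3LYP-D3(BJ)/def2-SVP in the gas phase came out 6.1 kcal/mol too high. For the step as a whole you get a reaction energy of -2.3 kcal/mol in free energy (harmonic, 1 M) between the minima at the two ends of the path at ωB97M-V/def2-TZVP//B3LYP-D3(BJ)/def2-SVP in the gas phase. The path has a single stage.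

What about the bonds? Start with the carbon-hydrogen bond, where the optimised structures have H3-C3 at 1.10 Å at the reactant end of the path and H3-C3 at 1.37 Å at the transition state. The forecast of 1.35 Å for H3-C3 came out 0.02 Å too short, which counts as a hit. The other breaking bond shows C6-N8 at 1.55 Å at the reactant end of the path and C6-N8 at 2.13 Å at the transition state. The forecast of 2.05 Å for C6-N8 came out 0.08 Å too short, which counts as a hit. On the receiving side you find H3-O9 at 1.22 Å and H3-O9 at 0.97 Å at the product end of the path.

How far has each bond come? Charges are IAO charges and bond orders are Wiberg bond orders in the IAO basis, at B3LYP-D3(BJ)/def2-SVP. The saddle point has H3-O9 with a bond order of 0.45 at the transition state and H3-C3 with a bond order of 0.43. Next to these stand C6-N8 with a bond order of 0.36 and C3-C6 with a bond order of 1.31. The bond order of C6-N8 at the transition state, 0.36, is smaller than that of H3-C3, 0.43.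

And the charges? The oxygen shows a charge of -0.71 e on O9 at the reactant end of the path and a charge of -0.49 e on O9 at the transition state. The nitrogen shows a charge of 0.27 e on N8 at the reactant end of the path and a charge of 0.09 e on N8 at the transition state.

Now put the bonds on one scale. On average the three forming and breaking bonds stand at 55% of their change in bond order, with a synchronicity of 0.97 at the transition state. H3-O9, H3-C3 and C6-N8 are about equally far along at the transition state. Along the path H3-C3 and H3-O9 change together. The blind forecast that the transition state would be central holds: the transition state is central.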